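Start at the reactant end of the path, with every bond still as drawn, and read the whole change from left to right: `[CH:4]#[N+:5][CH2-:8].C[C:6](C)=[CH:7]OC(F)(F)F>>C[C:6]1(C)[CH2:8][N:5]=[CH:4][C@H:7]1OC(F)(F)F`. On the left you have `[CH:4]#[N+:5][CH2-:8]`, a chain of three heavy atoms. C4 carries one hydrogen, N5 in the middle carries the positive formal charge, and C8, a methylene end, carries the negative one. Its partner is `C[C:6](C)=[CH:7]OC(F)(F)F`. There a double bond joins C6, which bears two methyl groups, to C7, which bears one hydrogen and the trifluoromethoxy group. As drawn, from left to right, this step is a 1,3-dipolar cycloaddition of a nitrile ylide to an alkene.

Now turn to the right-hand side. The product `C[C:6]1(C)[CH2:8][N:5]=[CH:4][C@H:7]1OC(F)(F)F` holds a five-membered ring. Go round it and you pass C4, N5, C8, C6 and C7. Now you can read off what the drawing demands. Two bonds form, C4-C7 and C8-C6, while C7-C6 drops to a single bond and C4-N5 drops from a triple to a double bond. Each end of the chain takes one carbon of the double bond: C4 goes to the carbon with the trifluoromethoxy group, C8 to the carbon with the two methyl groups.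

You need two conventions now. For the bonds, the bond orders are of Wiberg's kind, in the IAO basis. For the heights, what follows is electronic energy at B3LYP-D3(BJ)/def2-SVP in the gas phase, with each barrier counted from the complex of the two partners, wherever nothing else is named.

Take the two pairs of atoms that must join, C4 with C7 and C8 with C6. The point at 3% of the stretch of the path in which the bonds change has an electronic energy at B3LYP-D3(BJ)/def2-SVP in the gas phase of 9.2 kcal/mol above the complex of the two partners, with 2.66 Å for C4-C7 (bond order 0.06), 2.77 Å for C8-C6 (0.05).

Do C4-C7 and C8-C6 change together or one after the other? Along the path C8-C6 and C4-C7 change together. C4-C7 is half changed at 50% of the stretch of the path in which the bonds change, and C8-C6 is half changed at 50% of that stretch. The path runs in one stage.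

Where does the transition state lie? The transition state is reached at 33% of the stretch of the path in which the bonds change. Keep your eye on C4-C7 and C8-C6. The point at 33% of the stretch of the path in which the bonds change has an electronic energy at B3LYP-D3(BJ)/def2-SVP in the gas phase of 14.7 kcal/mol above the complex of the two partners, with 2.36 Å for C4-C7 (bond order 0.26), 2.45 Å for C8-C6 (0.25). The calculation puts the climb at a 14.7 kcal/mol barrier at B3LYP-D3(BJ)/def2-SVP in the gas phase, in electronic energy, above the complex of the two partners, and next to it you have a 16.0 kcal/mol barrier at ωB97M-V/def2-TZVP//B3LYP-D3(BJ)/def2-SVP in the gas phase, in electronic energy, above the complex of the two partners.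

Which of the two forming bonds has come further at that saddle point? At the transition state, C4-C7 and C8-C6 are about equally far along. And how far along is the transition state as a whole? At the transition state the two forming bonds stand, on average, at 26% of their change in bond order; under 40% counts as early and over 60% as late, so it is early; the per cent of the stretch measures something else, the place on the way.

The path goes on beyond the point at 33% of the stretch of the path in which the bonds change: the energy there is still 75.6 kcal/mol above the minimum at the product end of the path. The step has a reaction energy of -60.9 kcal/mol at B3LYP-D3(BJ)/def2-SVP in the gas phase, in electronic energy, between the minima at the two ends of the path. On the same geometries the more reliable ωB97M-V/def2-TZVP gives this step a reaction energy of -69.2 kcal/mol.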